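`NC(=O)[C:3](/[CH:4]=[CH:2]\[CH:7]=[CH2:5])=[CH2:6]>>NC(=O)[C:3]1=[CH:4][CH:2]=[CH:7][CH2:5][CH2:6]1`

`c1ccc(O[C:3](/[CH:4]=[CH:2]\[CH:7]=[CH2:5])=[CH2:6])cc1>>c1ccc(O[C:3]2=[CH:4][CH:2]=[CH:7][CH2:5][CH2:6]2)cc1`

The pair shown is made of two reactions of a single class: from left to right as drawn, a 6 pi electrocyclic ring closure each time.

One group separates these two reactions: the carbamoyl member has a carbamoyl group on C3, joined through its carbonyl carbon, and the phenoxy member has a phenoxy group on C3, joined through its oxygen. On the left-hand side of each stands an open chain of six carbons, running C6, C3, C4, C2, C7, C5, with double bonds at C3-C6, C2-C4 and C5-C7. On the right-hand side stands a cyclohexadiene, a six-membered ring carrying the group. The right-hand side has one bond that the left-hand side has not: C5-C6 forms, between the two ends of the chain. Nothing breaks outright; what is gone is the double character of three bonds. C3-C6 drops to a single bond, C2-C4 drops to a single bond and C5-C7 drops to a single bond. C4-C3 rises to a double bond, and C7-C2 rises to a double bond. On each side the group sits directly on C3, an atom whose bonds change, and C3 is bonded to C6, one end of C5-C6.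

The structures of reactants and products were optimised once, at B3LYP-D3(BJ)/def2-SVP, and both levels use them; either member's reaction energy is a difference between the reactant and the product, each at its lowest located minimum: right-hand side less left-hand side; the four reaction energies are electronic energies, computed for the gas phase; a difference of 1.0 kcal/mol or less is too close to call; above that, the lower reaction energy is the more negative or less positive one.

The carbamoyl member's reaction energy at B3LYP/def2-SVP amounts to -20.9 kcal/mol, the phenoxy member's to -17.8 kcal/mol; the two differ by 3.1 kcal/mol, with the carbamoyl member the lower.

At B3LYP-D3(BJ)/def2-SVP the carbamoyl member shows a reaction energy of -21.9 kcal/mol, the phenoxy member one of -19.0 kcal/mol; the difference comes to 2.9 kcal/mol, and the lower value belongs to the carbamoyl member.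

On paper, the phenoxy member's reaction forwards and the carbamoyl member's backwards add up to an exchange, whose energy is the phenoxy member's reaction energy less the carbamoyl member's.

The step from B3LYP/def2-SVP to B3LYP-D3(BJ)/def2-SVP changes the reaction energy of the carbamoyl member by -1.0 kcal/mol and that of the phenoxy member by -1.2 kcal/mol; the difference was +3.1 kcal/mol and becomes +2.9 kcal/mol: a change of 0.2 kcal/mol.

For 108 pairs from 88 reactions of the class, 0.4 kcal/mol is the median size of a difference's change, 1.0 kcal/mol that of a reaction energy's shift; in eight pairs out of ten the change is 1.0 kcal/mol or less; a lower member can be named at B3LYP/def2-SVP in 78 pairs: at B3LYP-D3(BJ)/def2-SVP the same member is lower in 75, the other in none, and the call is too close in 3; that count includes this pair.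

For one more pair from the class, the difference at B3LYP/def2-SVP is kept as the estimate at B3LYP-D3(BJ)/def2-SVP, with 1.0 kcal/mol either way covering eight cases out of ten; in 75 of the 78 ranked pairs the lower member stays the same; the 0.4 kcal/mol of a difference compares with 1.0 kcal/mol for a reaction energy on its own: at least double; the counts compare one setting with the other and give no verdict on either level.

In this pair the difference changes by 0.2 kcal/mol, within the rule's 1.0 kcal/mol; the carbamoyl member stays the lower member, at B3LYP/def2-SVP and at B3LYP-D3(BJ)/def2-SVP.

How often such an estimate holds was counted on some computed cases of the class; for further cases it may hold less often.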